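On seeing the structures, the forecaster thought of a carbon substituent that would hop from one end of a three-atom frame to the other. As drawn, `[H]/[N:5]=[C:3](/[CH:2]=[NH2+])[N:7]([C:8](=C)N)[CH2-:6]` carries the aminovinyl carbon C8 on the nitrogen N7, with a formally anionic methylene C6 on the same nitrogen and an iminium carbon C2 one atom further on, beyond C3. In the product `[H]/[N:5]=[C:3](/[CH:2](N)[C:8](=C)N)[N:7]=[CH2:6]` the carbon C8 stands on C2. The C2-C8 bond forms, the C8-N7 bond breaks, and both formal charges are gone.

The forecaster reasoned that the lone pair on C6 would push into N7 and expel C8 from it. It reasoned that C2 would pull on the migrating carbon from the other side. The step was expected to be hard in geometry, since C8 would have to bridge two atoms of a short frame. The forecaster argued that ionic character should ease the shift, and it expected a barrier between easy and forbidding. For the saddle point it pictured C8 roughly midway, with the old bond stretched and with the new contact expected to be somewhat longer than the old bond. A step that gives off energy yet is awkward in shape should, in the forecaster's view, have a central transition state.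

Now to what comes out of the optimised structures, geometry to begin with. The bond that has to go starts with C8-N7 measuring 1.43 Å at the reactant end of the path, and the saddle point has C8-N7 measuring 1.88 Å at the transition state. On this distance, the forecast of 1.95 Å for C8-N7 is 0.07 Å longer than the calculated value and counts as a hit. The new contact at the same point appears as C2-C8 measuring 2.31 Å, on its way to C2-C8 measuring 1.53 Å at the product end of the path. The blind forecast of 2.15 Å for C2-C8 at the transition state is 0.16 Å shorter than the calculated value.

How far has each bond come? One convention is needed here: charges are IAO charges and bond orders are Wiberg bond orders in the IAO basis, at B3LYP-D3(BJ)/def2-SVP. The calculation finds a C8-N7 bond order of 0.45 at the transition state and a C2-C8 bond order of 0.24. In terms of progress, C8-N7 has made 56% of its change in bond order, while C2-C8 has made 24% of its change in bond order. Over the pair, the two forming and breaking bonds have made 40% of their change in bond order on average. As to where the saddle point lies on the path, the blind forecast that the transition state would be central does not hold: this is an early transition state.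

What remains is the height of the climb. For the energies, unless something else is named, an energy here is an electronic energy at ωB97M-V/def2-TZVP on geometries from B3LYP-D3(BJ)/def2-SVP in the gas phase, and a barrier is counted from the minimum at the reactant end of the path. The end points are separated by a reaction energy in electronic energy between the minima at the two ends of the path at ωB97M-V/def2-TZVP//B3LYP-D3(BJ)/def2-SVP in the gas phase that comes to -55.3 kcal/mol. The migration itself has a barrier of 27.4 kcal/mol in electronic energy above the minimum at the reactant end of the path at ωB97M-V/def2-TZVP//B3LYP-D3(BJ)/def2-SVP in the gas phase. Regarding that height, the blind forecast of 28.0 kcal/mol for the barrier in electronic energy above the minimum at the reactant end of the path at ωB97M-V/def2-TZVP//B3LYP-D3(BJ)/def2-SVP in the gas phase lies 0.6 kcal/mol over the calculated value and counts as a hit.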